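`[H]/N=[CH:8]/[C:2](N)=[CH:12]\C>>C[CH2:12][C:2](N)=[C:8]=N` is the first reaction, and `C[CH:3]([CH:11]=[O:6])/[CH:1]=N\N>>C/[CH:3]=[CH:11]/[O:6]/[CH:1]=N\N` is the second reaction. Of the hydrogen shift along the amino-bearing imine and the carbon shift onto the aldehyde oxygen, which has the higher barrier in electronic energy, and does that order still stand once the barriers are carried through to free energy?

I read the first reaction from the left, the way I read any starting material. The molecule is an open chain of four carbons with two nitrogens attached. At one end stands C8, the carbon of an imine: it is double-bonded to a nitrogen that bears one hydrogen, and it bears a hydrogen of its own, H8. Next along comes C2, joined to C8 by a single bond and carrying an amino group. C2 is double-bonded to C12, and C12 carries one hydrogen and the methyl group that closes the chain. In plain words, this is an enamine with an imine on its amino-bearing carbon.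

Now the right side of the arrow. H8 has left C8 and sits on C12. C12-H8 forms and C8-H8 breaks in the same step. C2-C8 rises to a double bond and C2-C12 drops to a single bond. C12 has become the methylene of an ethyl group on C2, and the amino group is still on that same carbon. C8 now carries no hydrogen at all: it has a double bond to C2 on one side and a double bond to nitrogen on the other, and that nitrogen still bears its hydrogen. The product is a ketenimine, and the two double bonds meeting at C8 are what is there at the end that was not there at the start. H8 crosses the three-atom chain C8, C2, C12, from one end to the other, and at the transition state the reacting atoms form a ring of four atoms.

The second reaction starts from a different sort of molecule. Its centre is C3, a carbon with four different things on it: a hydrogen, a methyl group, an aldehyde carbon and the carbon of a hydrazone. The aldehyde carbon is C11, double-bonded to O6 and bearing one hydrogen. The hydrazone carbon is C1, which bears one hydrogen and is double-bonded to a nitrogen, and that nitrogen carries an amino group.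

On the right of the arrow, C1 has left C3 and sits on O6. C1-O6 forms and C1-C3 breaks in the same step. C11-C3 rises to a double bond and C11-O6 drops to a single bond. The aldehyde is gone. In its place C3 and C11 share a carbon-carbon double bond, each with one hydrogen, C3 with its methyl group as well, and O6 now bridges C11 and C1 as a single-bonded oxygen. The hydrazone unit travels whole: C1 keeps its hydrogen and its double bond to nitrogen, and the amino group on that nitrogen is untouched. C1 crosses the three-atom chain C3, C11, O6, and at the transition state the reacting atoms again form a ring of four atoms.

Side by side, the two drawings share a plan. In each, one atom leaves one end of a three-atom chain and arrives at the other end, while the double bond inside that chain shifts over by one position. In each, one new bond forms and one old bond breaks. Each starting molecule also bears eight bonds to hydrogen. In the first reaction these are three on the methyl group, two on the amino group, and one each on C12, on C8 and on the imine nitrogen. In the second reaction they are three on the methyl group, two on the amino group, and one each on C3, on C11 and on C1.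

The drawings also part in several ways. The atom on the move is a hydrogen in the first reaction and a carbon with its own groups in the second. The bond that breaks joins carbon to hydrogen in the first reaction and carbon to carbon in the second. The atoms other than hydrogen keep their connections in the first reaction, and in the second they are rearranged. Counted off the drawings, those atoms number six in the first reaction and seven in the second.

Read across the pair, in the first reaction a hydrogen is among the atoms whose bonds form or break, in the second reaction none is; both start from one molecule and end as one; the two are paired because their electronic barriers lie within 5.0 kcal/mol, their heavy atoms within three, they share no molecule and are not of one class.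

All four drawn molecules are open chains, and all four are neutral. Each barrier is counted from the minimum at the reactant end of the path; all stand at ωB97M-V/def2-TZVP on geometries from B3LYP-D3(BJ)/def2-SVP in the gas phase. Zero-point and thermal terms come from a frequency calculation at B3LYP-D3(BJ)/def2-SVP, at 298.15 K. For the first reaction, in kcal/mol: 74.9 in electronic energy, 70.6 with zero-point energy, 70.5 as an enthalpy, 70.7 as a free energy (harmonic, 1 atm), 70.6 as a free energy (low modes after Grimme, 1 M). From electronic energy to free energy, the second reaction's barrier in kcal/mol reads 72.0 (electronic energy), 69.8 (zero-point energy added), 69.9 (enthalpy), 69.6 (free energy, harmonic, 1 atm), 69.6 (free energy, low modes after Grimme, 1 M).

Each product carries the same atoms as its starting molecule, in a new arrangement. Moving the standard state from 1 atm to 1 M leaves both free-energy barriers as they are: in each reaction one species goes in and one saddle point comes out. Apart from the standard state, the last step moves the first reaction's barrier by about 0.0 and the second's by about 0.0 kcal/mol: the low modes' treatment after Grimme.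

In electronic energy the first reaction's barrier is the higher by 2.9 kcal/mol; in free energy (low modes after Grimme, 1 M) the two lie within 1.0 kcal/mol of each other: the gap has closed to within that mark. Zero-point energy gives -2.1, the step to enthalpy -0.2, the step to free energy +0.5 and the last step -0.1 kcal/mol to the first reaction's barrier less the second's: in sum -1.9 kcal/mol, from +2.9 kcal/mol in electronic energy to +1.0 kcal/mol in free energy (low modes after Grimme, 1 M); a plus raises the first reaction's barrier against the second's. No other step moves the gap as far as zero-point energy does; in 74 of every 100 pairs of this kind (a hydrogen at the changing bonds in one reaction alone; both from one molecule to one) drawn as this one is, computed alike, in which one step leads at all, the same step leads. Adding zero-point energy moves the first reaction's barrier by -4.3 and the second reaction's by -2.2 kcal/mol: the first reaction's step is the lower by 2.1 kcal/mol.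

C8-H8, the bond that breaks, sits on the imine carbon, right beside the carbon that carries the amino group. In the calculation, above 2,500 cm-1 the first reaction has eight modes in the reactant and seven at the saddle point, the second eight and eight; in both the first count equals the number of bonds to hydrogen atoms; the first reaction has one such mode fewer at its saddle point and one bond to hydrogen that breaks, C8-H8; the second reaction has none fewer and none that breaks. Split into the stretches of the bonds to hydrogen and everything else, the first reaction's zero-point step has -4.6 from the modes above 2,500 cm-1 and +0.3 kcal/mol from all other modes together, the second's +0.2 and -2.4 kcal/mol: the part of the modes above 2,500 cm-1 is the lower in the first reaction, by 4.8 kcal/mol. Back at the two drawings, where a hydrogen moves in the first reaction and a carbon in the second, in this pair, as in 79 of 100 of its kind, the lower zero-point step is that of the reaction with a hydrogen among the atoms whose bonds form or break; here every pair of the kind is counted, whichever step leads, and only the two zero-point steps are compared. The modes above 2,500 cm-1 are the stretches of the bonds to hydrogen; in the first reaction the hydrogen whose bond breaks has no such stretch at the saddle point, and that stretch's zero-point energy comes off the barrier; all other modes together take back 2.7 kcal/mol of the 4.8 kcal/mol that the modes above 2,500 cm-1 put between the two zero-point steps.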